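On the board we have a secondary amide: a terminal alkyne sits on the carbonyl carbon, and the amide nitrogen carries one hydrogen and a methyl group.

`C#C[C:1](=[O:8])[NH:6][CH3:7]>>[H]/[N:6]=[C:1](\C#C)[O:8][CH3:7]`

On the product side the methyl group sits on oxygen, and the nitrogen keeps its hydrogen and is drawn with a double bond to carbon. One bond forms, C7-O8, and one bond breaks, C7-N6, and the reacting atoms make a ring of four at the transition state.

In e, and in the order reactant end of the path, transition state, product end, the labelled atoms bear these IAO charges, at B3LYP-D3(BJ)/def2-SVP: C7 -0.28, -0.19, -0.18; N6 -0.31, -0.47, -0.48; C1 0.41, 0.38, 0.34; O8 -0.46, -0.44, -0.31.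

N6 is the amide nitrogen, placed between the carbonyl carbon and the migrating methyl carbon, and the largest shift toward negative charge among the labelled atoms on the way to the transition state is N6's: 0.16 e.

Bond by bond, the Wiberg order (IAO basis, at B3LYP-D3(BJ)/def2-SVP) at the reactant end of the path, the transition state, the product end: C7-O8 0.01, 0.42, 0.94; C7-N6 1.00, 0.43, 0.01; N6-C1 1.21, 1.53, 1.78; C1-O8 1.68, 1.35, 1.07.

The methyl carbon C7 is the atom that both of these bonds share, with nitrogen on one side and the carbonyl oxygen on the other, and at the transition state the bonds that form or break have gone through about the same share of their change in bond order: 44% to 57%.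

A synchronicity of 1 would mean that the bonds that form or break (C7-O8 and C7-N6) have all gone through the same share of their change in bond order at the transition state; it is 0.87, and the bonds that only change their order are not counted in it.

In the mode that belongs to the single imaginary frequency of 705i cm-1 at the transition state, C7-O8 and C7-N6 share the stretching of the two forming and breaking bonds about evenly: 50% and 50%.

We come back to N6, where the bond to the methyl group and the bond to the carbonyl carbon both end.

Reactant end of the path, transition state, product end: in that order, the sum of the Wiberg orders of the changing bonds that end at one atom: N6 (C7-N6 and N6-C1): 2.21, 1.96, 1.79, the transition state's neither the lowest nor the highest of the three by as much as 0.10.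

For the methyl group's passage from the nitrogen to the carbonyl oxygen across that ring of four atoms, the calculation gives a barrier of 75.3 kcal/mol in electronic energy above the minimum at the reactant end of the path at ωB97M-V/def2-TZVP//B3LYP-D3(BJ)/def2-SVP in the gas phase.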